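The bonds to be made and broken carry the atom labels of `C=C[C:5](/C=[CH:2]\[CH2:8][NH2:4])=[O:9]>>[NH:4]=[CH2:8].C=C[C:5]1([OH:9])C=[CH:2]1`: C5-C2 and O9-H4 form, C8-C2 and N4-H4 break. This step is classed by the bonds that change in it: a carbon-carbon bond forms, a hydrogen-oxygen bond forms, a carbon-carbon bond breaks, a hydrogen-nitrogen bond breaks, a carbon-nitrogen single bond becomes a double bond and a carbon-oxygen double bond becomes a single bond; the other members are steps that start from one molecule, taken from a public data set and computed anew, that share this pattern. The class takes in which changing bonds share an atom and leaves out all else in a structure; in size the members go up to 10 non-hydrogen atoms.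

What does the reactant carry at its reacting atoms? It is one open-chain ketone with a primary amine at the end of its chain. C5 is the carbonyl carbon, bonded to O9, to a vinyl group and to an alkene carbon. That alkene carbon is double-bonded to C2, which bears one hydrogen and C8. C8 is a methylene carbon bonded to N4, and N4 bears H4 and one further hydrogen. As drawn, C5 and C8 stand on the same side of that double bond.

What comes away from the chain? C8 and N4 leave as methanimine: C8-N4 rises to a double bond, and N4 now bears one hydrogen.

What is new in the other product? It holds a cyclopropene, a three-membered ring of C5, C2 and the alkene carbon between them. C5-O9 drops to a single bond, and C5 now bears a hydroxyl group, made of O9 and the former H4, beside the vinyl group. At the saddle point the reacting atoms form a ring of six atoms.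

Gas phase, electronic energies, barriers from the minimum at the reactant end of the path; the geometries come from B3LYP-D3(BJ)/def2-SVP.

+2.3 kcal/mol: by so much this step's barrier moves from M06-2X/def2-TZVP, 89.3 kcal/mol, to ωB97M-V/def2-TZVP, 91.6 kcal/mol. That move has a median of +0.2 kcal/mol in its class (60 steps computed alike) and runs from -0.9 kcal/mol to +2.9 kcal/mol in eight of ten: this step lies inside that span. In the median the class hardly moves, by +0.2 kcal/mol: what matters is the allowance; take the barrier at M06-2X/def2-TZVP of a next step computed alike and add the median of its class; the barrier at ωB97M-V/def2-TZVP should lie within 2.7 kcal/mol of that: it held in eight of ten or more of these steps. Taken as it is, this step's barrier at M06-2X/def2-TZVP misses the one at ωB97M-V/def2-TZVP by 2.3 kcal/mol; the sum with the median, 89.5 kcal/mol, is 2.1 kcal/mol off, within the allowance. The 60 steps counted include this step.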